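`C1CC1[C:8]([CH:6]=[CH2:4])=[CH2:2].O=C[C:7](Cl)=[CH2:3]`

The bonds to be made, C4-C7 and C2-C3, and the double bonds to be given up all stand in this drawing: `C1CC1[C:8]([CH:6]=[CH2:4])=[CH2:2].O=C[C:7](Cl)=[CH2:3]>>O=C[C@:7]1(Cl)[CH2:4][CH:6]=[C:8](C2CC2)[CH2:2][CH2:3]1`. As drawn, from left to right, this step is a Diels-Alder reaction.

The left side holds two molecules. The diene is `[CH2:4]=[CH:6][C:8](=[CH2:2])C1CC1`, a chain of four carbons, C2, C8, C6 and C4, with C8-C2 and C4-C6 drawn as its double bonds and a cyclopropyl group on C8. The dienophile is `[CH2:3]=[C:7](Cl)C=O`, in which C7 carries a chlorine atom and a formyl group and is double-bonded to the methylene carbon C3. The right side is one molecule, `O=C[C@:7]1(Cl)[CH2:4][CH:6]=[C:8](C2CC2)[CH2:2][CH2:3]1`, a six-membered carbon ring that runs C7, C4, C6, C8, C2, C3 and back to C7. C4-C6, C8-C2 and C7-C3 each drop to a single bond, and C6-C8 rises to a double bond, the one double bond of the new ring. C2, C3 and C4 are ring methylene carbons, and C6 bears one hydrogen. C7 now has four different neighbours, the chlorine atom, the formyl group, C4 and C3, and the drawing gives it one configuration. The cyclopropyl group on C8 stands across the ring from C7.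

A reaction energy is the difference between the separate, relaxed molecules of the two sides; one set of geometries, optimised at B3LYP-D3(BJ)/def2-SVP, serves both levels; electronic energies in the gas phase are used throughout. At M06-2X/def2-TZVP this step's reaction energy is -47.7 kcal/mol; at ωB97M-V/def2-TZVP it is -49.7 kcal/mol: the reaction energy shifts by -2.0 kcal/mol. Within the class, over 4,069 counted steps, the shift has a median of -2.7 kcal/mol, eight of ten from -4.1 kcal/mol to -1.8 kcal/mol; among those counted, this step lies inside that span. On a further step of the class, take 2.7 kcal/mol off the value at M06-2X/def2-TZVP, and the result estimates that step's reaction energy at ωB97M-V/def2-TZVP; 1.4 kcal/mol is the margin, as far as that span reaches from the median; the margin is on the shift between the two levels alone, not on how accurate either level is. On this step: -47.7 kcal/mol less 2.7 kcal/mol gives -50.4 kcal/mol, against -49.7 kcal/mol at ωB97M-V/def2-TZVP, a gap of 0.7 kcal/mol, inside the margin.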